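A: The step as drawn: `c1ccc(-c2c3[c:1]([O-:2])c(c(=O)[nH]c3sc2Br)C#N)cc1.[CH2:6](C=C)[Br:5]>>c12c(sc(c1-c1ccccc1)Br)[nH]c(=O)c(C#N)[c:1]2[O:2][CH2:6]C=C.[Br-:5]`. The forecaster reasoned that O2 would be a poor nucleophile for an anion. It argued that the charge should spread over the cyano group, the ring carbonyl and the fused ring system. It reasoned that O2 would carry much less charge than the oxygen of a simple aryloxide.

B: Read off the drawing, O2 bears the formal negative charge and is bonded to C1. In the allyl bromide, Br5 is bonded to C6. O2-C6 forms and C6-Br5 breaks. What happens here is a displacement of halide from an alkyl halide by an aryloxide. What did the forecaster make of the carbon under attack?

A: The forecaster expected overlap of the vinyl group with the partly vacant orbital at C6 to stabilise the transition state. It judged bromide to be a good leaving group.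

B: And the barrier?

A: It reasoned that the spread charge should raise the barrier above that of a simple aryloxide. It expected the allyl help to give back a little of that.

B: What about the geometry?

A: The forecaster reasoned that a weak nucleophile should give a somewhat late transition state. It expected C6-Br5 to be clearly stretched. It expected O2-C6 to be substantially engaged, and it expected that bond to remain well longer than in the product.

B: Now the calculation. What kind of numbers are these?

A: OrbMol v2 (a neural network potential) produced both geometries and energies. Counting starts at the partners' complex, with gas-phase electronic energy, if nothing else is said.

B: How high is the step?

A: The calculation arrives at a barrier that comes to 23.2 kcal/mol. The blind forecast of 16.0 kcal/mol for the barrier lies 7.2 kcal/mol under the calculated value. The path started from a single initial conformer.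

B: What do the bonds look like at the saddle point?

A: GFN2-xTB provided charges and Wiberg bond orders. The reacting carbon shows an O2-C6 bond order of 0.40 in the transition structure beside a C6-Br5 bond order of 0.33. Next to O2 stands a C1-O2 bond order of 1.35.

B: Where does the charge go?

A: The substrate has given up charge at the saddle point, and the allyl bromide has taken up charge at the saddle point.

B: And the distances, one bond at a time?

A: For the carbon-oxygen bond, the optimised structures have O2-C6 measuring 1.46 Å at the product end of the path and an O2-C6 distance of 1.91 Å at the saddle point. The forecast of 1.98 Å for O2-C6 is 0.07 Å longer than the calculated value.

B: The carbon-bromine bond?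

A: Here the computed structures have C6-Br5 of length 1.98 Å at the reactant end and a C6-Br5 distance of 2.70 Å at the saddle point. The forecast of 2.38 Å for C6-Br5 is 0.32 Å shorter than the calculated value. The potential stands in for ωB97M-V with def2-TZVPD.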